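Start with what the forecaster could see, and what it could not. It had the two drawn structures, the list of bonds that change, and the question; it had no number from any calculation. You have the same drawing in front of you now: `C=[C:6]([CH:7]=O)/[C:5](N)=[CH:2]/C>>C=[C:6]=[C:5](N)[CH:2](C)[CH:7]=O`.

What can you read off it yourself? The formyl carbon C7 sits on C6 in the reactant `C=[C:6]([CH:7]=O)/[C:5](N)=[CH:2]/C` and on C2 in the product `C=[C:6]=[C:5](N)[CH:2](C)[CH:7]=O`. C6-C7 breaks and C7-C2 forms. Between the two ends lies C5, which bears the amino group, while C2 bears a methyl group. C5-C6 rises to a double bond, and C5-C2 drops to a single bond. The four reacting atoms C7, C6, C5 and C2 form a ring of four at the transition state.

How did the forecaster get from there to its guesses? The forecaster reasoned that the migrating carbon would have to span both ends of the three-carbon unit at once. It thought that the formyl group and the amino group should give some help with that, but that the help would be limited. On the height of the climb, the forecaster concluded that the barrier should be high. The forecaster judged that the product would lose conjugation and would lie above the reactant. From this the forecaster inferred that the transition state should be late. Both partial bonds to C7 were expected to be stretched beyond normal single bonds, with the forming one expected to be the longer of the two.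

Now the calculation, beginning with geometry. How long is the new bond at the saddle point? The calculation gives a C7-C2 distance of 1.77 Å at the transition state, against a C7-C2 distance of 1.52 Å at the product end of the path. On that length: the blind forecast of 2.18 Å for C7-C2 at the transition state came out 0.41 Å too long.

And the bond that is given up? It starts from a C6-C7 distance of 1.49 Å at the reactant end of the path, and the calculation puts the saddle point at a C6-C7 distance of 1.81 Å at the transition state. On that length: the forecast of 2.10 Å for C6-C7 came out 0.29 Å too long.

Lengths are one way to look at the bonds; bond orders are another. A word on terms: by bond order is meant the Wiberg bond order in the IAO basis, by charge the IAO charge, at B3LYP-D3(BJ)/def2-SVP. The calculation gives a bond order of 0.64 for C7-C2 at the transition state and a bond order of 0.58 for C6-C7. Along the carbon chain you find a bond order of 1.17 for C5-C6 and a bond order of 1.10 for C5-C2.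

How far along is each of the two bonds to C7? In the calculation, C7-C2 has covered 66% of the way to its product bond order, and C6-C7 has covered 45% of the way to its product bond order. On average, the two forming and breaking bonds have made 55% of their change in bond order on average. Where does that place the saddle point on the path? On its position: the blind forecast that the transition state would be late does not hold: the transition state is central.

You still need the energies, and with them a convention: unless something else is named, an energy here is an electronic energy at ωB97M-V/def2-TZVP on geometries from B3LYP-D3(BJ)/def2-SVP in the gas phase, and a barrier is counted from the minimum at the reactant end of the path. For the two ends of the path the calculation gives a reaction energy in electronic energy between the minima at the two ends of the path at ωB97M-V/def2-TZVP//B3LYP-D3(BJ)/def2-SVP in the gas phase that comes to 15.9 kcal/mol. How high is the climb? Two other functionals come first. The calculation gives a barrier of 58.6 kcal/mol in electronic energy above the minimum at the reactant end of the path at B3LYP-D3(BJ)/def2-SVP in the gas phase. Next to it stands a barrier of 56.5 kcal/mol in electronic energy above the minimum at the reactant end of the path at M06-2X/def2-TZVP//B3LYP-D3(BJ)/def2-SVP in the gas phase. Then the calculation gives a barrier of 56.3 kcal/mol in electronic energy above the minimum at the reactant end of the path at ωB97M-V/def2-TZVP//B3LYP-D3(BJ)/def2-SVP in the gas phase. On the barrier: the blind forecast of 42.0 kcal/mol for the barrier in electronic energy above the minimum at the reactant end of the path at ωB97M-V/def2-TZVP//B3LYP-D3(BJ)/def2-SVP in the gas phase came out 14.3 kcal/mol too low.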